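What has to be made and broken to get from one side to the other of `F[C:5]F.N#CC[C:3]1=[CH:6]CCCC1>>N#CC[C@:3]12CCCC[C@H:6]1[C:5]2(F)F`?

Two bonds form, C5-C3 and C5-C6; no bond breaks, and C3-C6 drops to a single bond. As drawn, from left to right, this step is an addition of a singlet carbene to an alkene (cyclopropanation).

Two molecules stand on the left. The carbene `F[C:5]F` is difluorocarbene: C5 carries two fluorine atoms and no hydrogen, and as drawn these two bonds are all it has. The alkene `N#CC[C:3]1=[CH:6]CCCC1` is a six-membered carbon ring with one double bond, the one between C3 and C6. Outside the ring, C3 carries a methylene group that ends in a cyano group, and its neighbour in the ring on the far side from C6 is a methylene group. C6 carries one hydrogen, and its other ring neighbour is a methylene group as well.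

One molecule stands on the right, `N#CC[C@:3]12CCCC[C@H:6]1[C:5]2(F)F`. C5 now has four bonds: two to fluorine, one to C3 and one to C6. C3, C5 and C6 make up a three-membered ring, and this ring shares the edge C3-C6 with the six-membered ring. C3 has four bonds to carbon and no hydrogen, while C6 has three bonds to carbon and one to hydrogen. The product is drawn with a defined configuration at C3 and at C6.

By reaction energy is meant the difference between the separate, relaxed molecules of the two sides; electronic energies in the gas phase are used throughout; both levels are run on one set of geometries, from B3LYP-D3(BJ)/def2-SVP. From B3LYP-D3(BJ)/def2-SVP to ωB97M-V/def2-TZVP this step's reaction energy goes from -53.7 kcal/mol to -47.7 kcal/mol, a shift of +6.0 kcal/mol. Over 153 counted steps of this class, shifts run from +3.3 kcal/mol to +5.7 kcal/mol in eight cases of ten, with a median of +5.1 kcal/mol; among those counted, this step lies over that span. On a further step of the class, add 5.1 kcal/mol to the value at B3LYP-D3(BJ)/def2-SVP, and the result estimates that step's reaction energy at ωB97M-V/def2-TZVP, usually to within 1.8 kcal/mol, that span's farthest reach from its median; the margin tells how well the one level can stand in for the other in this class, not how accurate either is. Applied to this step, the rule turns -53.7 kcal/mol into -48.6 kcal/mol (plus 5.1 kcal/mol); at ωB97M-V/def2-TZVP the calculation gives -47.7 kcal/mol, 0.9 kcal/mol away, inside the margin; the rule aside, 6.0 kcal/mol separates the value at B3LYP-D3(BJ)/def2-SVP from the value at ωB97M-V/def2-TZVP; since the margin is the span's longer side, a step beyond the end nearer the median can still lie inside it.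

How often such an estimate holds was counted on some computed cases of the class; for further cases it may hold less often.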